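`C[C:2](=O)[C@:9]1(C)[CH:1]=[CH:7][C:8](c2ccc(F)cc2)=[CH:4]1`

The question is how high the barrier of the following step lies, and what that height means when one saddle point can be quoted in several kinds of energy. In the reactant the ring carbon C9 carries a methyl group and the acetyl group, whose carbonyl carbon is C2. The ring neighbours of C9 are C1 and C4, each bearing one hydrogen, and the fluorophenyl group sits on C8. The step as drawn is `C[C:2](=O)[C@:9]1(C)[CH:1]=[CH:7][C:8](c2ccc(F)cc2)=[CH:4]1>>C[C:2](=O)[C@H:1]1[C:9](C)=[CH:4][C:8](c2ccc(F)cc2)=[CH:7]1`. As drawn, from left to right, this step is a [1,5]-sigmatropic shift of an acyl group around a cyclopentadiene ring. The C2-C9 bond breaks and the C2-C1 bond forms. C9-C4 rises to a double bond and C7-C8 rises to a double bond; C1-C7 drops to a single bond and C8-C4 drops to a single bond.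

The forecaster reasoned that an acyl group should migrate readily. The forecaster reasoned that the carbonyl pi system could reach both ring carbons at the transition state. It reasoned that the ring would hold C1 and C9 close to C2, and that little distortion should be needed. It expected a barrier clearly below that of a methyl shift. The forecaster judged that the product should be the more stable side, because its double bonds would carry more substituents.

For the numbers, barriers are counted from the reactant at its lowest located minimum; unless something else is named they are given in electronic energy, in the gas phase, at ωB97M-V/def2-TZVP//B3LYP-D3(BJ)/def2-SVP. The calculation arrives at a barrier of 21.7 kcal/mol in electronic energy above the reactant at its lowest located minimum at ωB97M-V/def2-TZVP//B3LYP-D3(BJ)/def2-SVP in the gas phase. The blind forecast of 23.0 kcal/mol for the barrier in electronic energy above the reactant at its lowest located minimum at ωB97M-V/def2-TZVP//B3LYP-D3(BJ)/def2-SVP in the gas phase came out 1.3 kcal/mol too high, which counts as a hit.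

The first correction brings a barrier of 20.8 kcal/mol in electronic energy with zero-point energy above the reactant at its lowest located minimum at ωB97M-V/def2-TZVP//B3LYP-D3(BJ)/def2-SVP in the gas phase. The enthalpy of activation is the difference in enthalpy between the saddle point and the reactant, with thermal motion and the pressure-volume term included. Enthalpy puts the step at a barrier of 20.5 kcal/mol in enthalpy above the reactant at its lowest located minimum at ωB97M-V/def2-TZVP//B3LYP-D3(BJ)/def2-SVP in the gas phase. Free energy then yields a barrier of 21.7 kcal/mol in free energy (harmonic, 1 atm) above the reactant at its lowest located minimum at ωB97M-V/def2-TZVP//B3LYP-D3(BJ)/def2-SVP in the gas phase. Going from electronic energy to free energy (harmonic, 1 atm) at B3LYP-D3(BJ)/def2-SVP in the gas phase moves the barrier, counted from the reactant at its lowest located minimum, by 0.0 kcal/mol, which counts as about the same. The Grimme treatment of the low modes leads to a barrier of 21.2 kcal/mol in free energy (low modes after Grimme, 1 atm) above the reactant at its lowest located minimum at ωB97M-V/def2-TZVP//B3LYP-D3(BJ)/def2-SVP in the gas phase. On the molar standard state the harmonic treatment stands at a barrier of 21.7 kcal/mol in free energy (harmonic, 1 M) above the reactant at its lowest located minimum at ωB97M-V/def2-TZVP//B3LYP-D3(BJ)/def2-SVP in the gas phase. The Grimme treatment on that standard state comes to a barrier of 21.2 kcal/mol in free energy (low modes after Grimme, 1 M) above the reactant at its lowest located minimum at ωB97M-V/def2-TZVP//B3LYP-D3(BJ)/def2-SVP in the gas phase.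

A second starting point is the end of the path itself, and there the calculation has a barrier of 21.7 kcal/mol in electronic energy above the minimum at the reactant end of the path at ωB97M-V/def2-TZVP//B3LYP-D3(BJ)/def2-SVP in the gas phase.

The path closes on a reaction energy in electronic energy between the minima at the two ends of the path at ωB97M-V/def2-TZVP//B3LYP-D3(BJ)/def2-SVP in the gas phase that comes to -2.4 kcal/mol. The two sides show a reaction energy in electronic energy between the separate, relaxed molecules of the two sides at ωB97M-V/def2-TZVP//B3LYP-D3(BJ)/def2-SVP in the gas phase that comes to -2.4 kcal/mol. The step also carries a reaction energy in electronic energy between the minima at the two ends of the path at B3LYP-D3(BJ)/def2-SVP in the gas phase that comes to -2.8 kcal/mol. The blind forecast of -4.0 kcal/mol for the reaction energy in electronic energy between the separate, relaxed molecules of the two sides at ωB97M-V/def2-TZVP//B3LYP-D3(BJ)/def2-SVP in the gas phase came out 1.6 kcal/mol too low, which counts as a hit.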